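Notes on one swap in an azide-alkyne ring closure. Start from the drawing, vinyl member first: `C=C[N:8]=[N+:3]=[N-:9].c1cc([C:6]#[CH:2])co1>>C=C[n:8]1[n:3][n:9][c:6](-c2ccoc2)[cH:2]1`. The alkyne is the same in both members, `[CH:2]#[C:6]c1ccoc1`, with hydrogen on C2 and the furan ring on C6. The other member swaps the azide for `CC(C)[N:8]=[N+:3]=[N-:9]`. The group that varies stands directly on N8, and N8 is a reacting atom: N8-C2 forms. At the other end of the azide, N9-C6 forms. Both products have a five-membered ring holding N8, N3, N9, C6 and C2. Vinyl puts a double bond next to N8; isopropyl is saturated and branched there.

From the structures alone, the isopropyl group would be expected to stay inert toward the azide's frontier orbitals. The forecaster reasoned that the vinyl group would conjugate with the azide and lower its unoccupied orbital. It argued that this should improve the interaction with the furyl alkyne. It also expected the vinyl group to ease the bending at N8 toward the ring geometry. Conjugation should stabilize the separated vinyl azide too, and that would spend part of the gain. The forecaster concluded that the vinyl member would have the lower barrier and guessed a figure for the gap.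

What follows is electronic energy at ωB97M-V/def2-TZVP on geometries from B3LYP-D3(BJ)/def2-SVP in the gas phase, with each barrier counted from the separated molecules, wherever nothing else is named. On the direction, the blind forecast that the vinyl member would have the lower barrier does not hold: the barrier in electronic energy above the separated molecules at ωB97M-V/def2-TZVP//B3LYP-D3(BJ)/def2-SVP in the gas phase for the isopropyl member, 19.4 kcal/mol, is lower than that for the vinyl member, 20.6 kcal/mol. Between the two members, the barrier in electronic energy above the separated molecules at ωB97M-V/def2-TZVP//B3LYP-D3(BJ)/def2-SVP in the gas phase of the isopropyl member lies 1.2 kcal/mol below that of the vinyl member. The blind forecast of 2.0 kcal/mol for the gap by which the vinyl member would lie below the other, both barriers taken in electronic energy above the separated molecules at ωB97M-V/def2-TZVP//B3LYP-D3(BJ)/def2-SVP in the gas phase, came out 3.2 kcal/mol too large.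

Now the transition states. Start at the atom that carries the group. N8-C2 at the transition state of the vinyl member, 2.19 Å, is longer than that bond at the transition state of the isopropyl member, 2.14 Å. At the other end of the azide, N9-C6 at the transition state of the isopropyl member, 2.26 Å, is longer than that bond at the transition state of the vinyl member, 2.21 Å. Read inside one member, N8-C2 at the transition state of the vinyl member, 2.19 Å, and N9-C6, 2.21 Å, are about the same. Then the other member: N8-C2 at the transition state of the isopropyl member, 2.14 Å, is shorter than N9-C6, 2.26 Å.

One convention for what comes next: by bond order is meant the Wiberg bond order in the IAO basis, at B3LYP-D3(BJ)/def2-SVP. Vinyl member: N8-C2 and N9-C6 are about equally far along at the transition state of the vinyl member. Isopropyl member: N8-C2 and N9-C6 are about equally far along at the transition state of the isopropyl member. The two members are about the same in the share of its change in bond order that N8-C2 has made and the share of its change in bond order that N9-C6 has made, all at the transition state. Along the path, the transition state is early in both members.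

Where the step ends: the reaction energy in electronic energy between the separate, relaxed molecules of the two sides at ωB97M-V/def2-TZVP//B3LYP-D3(BJ)/def2-SVP in the gas phase for the vinyl member, -72.3 kcal/mol, is higher than that for the isopropyl member, -75.0 kcal/mol. Back to the barriers once more: the barrier in electronic energy above the separated molecules at B3LYP-D3(BJ)/def2-SVP in the gas phase for the vinyl member, 14.2 kcal/mol, and that for the isopropyl member, 13.6 kcal/mol, are about the same.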